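The bonds at stake can be read off the drawn reaction, `Fc1c(F)c(F)c([N:2]=[N+:8]=[N-:5])c(F)c1F.CO/[CH:6]=[CH:1]/[N+](=O)[O-]>>CO[C@@H:6]1[N:5]=[N:8][N:2](c2c(F)c(F)c(F)c(F)c2F)[C@H:1]1[N+](=O)[O-]`: N2-C1 and N5-C6 form, and no bond is drawn as breaking. N2-N8 drops to a single bond, and C1-C6 drops to a single bond as well, while N5-N8 is drawn double on both sides of the arrow. The step drawn here, read from left to right, is a 1,3-dipolar cycloaddition of an azide to an alkene. Partner A is `[N-:5]=[N+:8]=[N:2]c1c(F)c(F)c(F)c(F)c1F`, which bears N2, N5 and N8, and partner B is `CO/[CH:6]=[CH:1]/[N+](=O)[O-]`, which bears C1 and C6. The groups next to the reacting atoms are plain to see in the drawing. N2 carries the aromatic ring with its five fluorine atoms, C1 carries the nitro group, and C6 carries the methoxy group. N5 is the terminal nitrogen of the azide and bears no substituent. N8 stands between N2 and N5, and the new ring of the product holds N2, N8, N5, C6 and C1, five atoms in all.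

Several questions are open at this stage. How long are the two new bonds at the transition state, where the reacting atoms form a ring of five atoms? The optimised structure has 2.08 Å for N2-C1 and 2.01 Å for N5-C6 at the transition state. Closure of the ring brings an N2-C1 distance of 1.42 Å at the product end of the path and an N5-C6 distance of 1.49 Å. The charges are IAO charges and the bond orders are of Wiberg's kind, in the IAO basis, at B3LYP-D3(BJ)/def2-SVP. In these terms, how far has each new bond come, and where between reactant and product does the saddle point lie? The transition state carries a bond order of 0.35 for N2-C1 at the transition state and a bond order of 0.44 for N5-C6. The bonds already present in the partners stand at a bond order of 1.35 for N2-N8, a bond order of 1.32 for C1-C6 and a bond order of 2.06 for N5-N8. N2-C1 has covered 34% of the way to its product bond order, and N5-C6 has covered 46% of the way to its product bond order. The two forming bonds have made 40% of their change in bond order on average, and this is an early transition state. Along the path the bonds change in one stage, with a synchronicity of 0.86 at the transition state.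

Which partner gives electrons to the other on the way to this point? Partner B has given up 0.04 e of charge at the transition state, and partner A has taken up 0.04 e of charge at the transition state. The next question concerns energy, and for the energies, the level is ωB97M-V/def2-TZVP//B3LYP-D3(BJ)/def2-SVP in the gas phase, the energies are given in free energy (low modes after Grimme, 1 atm) and a barrier is counted from the complex of the two partners, unless something else is named. What does it cost to bend each partner into its shape at the saddle point? The electronic distortion energy of partner A at B3LYP-D3(BJ)/def2-SVP in the gas phase, 27.1 kcal/mol, is larger than that of partner B, 13.4 kcal/mol. How does that cost compare with what the two partners regain from each other? The 27.1 kcal/mol of electronic energy to distort partner A, the 13.4 kcal/mol of electronic energy to distort partner B and the electronic interaction energy of -24.7 kcal/mol between them add up to the barrier of 15.8 kcal/mol in electronic energy above the separated molecules at B3LYP-D3(BJ)/def2-SVP in the gas phase. How high is the climb from the complex? The calculation gives a 29.3 kcal/mol barrier at ωB97M-V/def2-TZVP//B3LYP-D3(BJ)/def2-SVP in the gas phase, in free energy (low modes after Grimme, 1 atm), above the complex of the two partners. Where does the step end? The path closes with a reaction energy of -16.4 kcal/mol at ωB97M-V/def2-TZVP//B3LYP-D3(BJ)/def2-SVP in the gas phase, in free energy (low modes after Grimme, 1 atm), between the minima at the two ends of the path.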